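The forecaster in this case worked from the drawn structures, the bonds that change, the level, the medium and what was asked. It saw no number of the calculation: no energy, no distance, no charge. The step as drawn is `C[N:1](C)Cc1ccc(Br)cc1.N#C[CH2:7][Br:4]>>C[N+:1](C)(Cc1ccc(Br)cc1)[CH2:7]C#N.[Br-:4]`. The step drawn here, read from left to right, is a Menshutkin reaction (an amine with an alkyl halide). Partner A is `C[N:1](C)Cc1ccc(Br)cc1`, which bears N1, and partner B is `N#C[CH2:7][Br:4]`, which bears Br4 and C7.

Read off the drawing, N1 in partner A carries two methyl groups and a benzyl arm, and that arm ends in a benzene ring with a bromine atom opposite the methylene link. In partner B, C7 is a methylene carbon bound to the cyano group and to Br4. Neither partner bears a formal charge. Between the two sides of the arrow N1-C7 forms and C7-Br4 breaks. N1 ends with four carbon neighbours and a formal positive charge, and Br4 leaves as bromide, so two neutral molecules on the left become a cation and an anion on the right. The bromine on the ring and the cyano group keep their bonds as drawn.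

From these drawings the forecaster pictured N1 reaching C7 from the back side in a single bimolecular substitution. The forecaster judged that the bromophenyl group would make N1 slightly less nucleophilic than a simple trialkylamine. It reasoned that the cyano group would stabilise the partly bonded carbon of the transition state through its pi system. The forecaster thought bromide a good leaving group. These two features were expected to make partner B one of the faster alkylation partners for an amine. The forecaster concluded that the barrier should lie somewhat below that of a plain alkyl bromide meeting a tertiary amine. The forecaster expected a stretched C7-Br4 and a forming N1-C7 whose lengths would place the transition state centrally between reactant and product.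

Which orbitals face each other across the two partners? The calculation places the HOMO of partner A at -6.0 eV at B3LYP-D3(BJ)/ma-def2-SVP (with p functions on hydrogen) and the LUMO of partner B at -1.8 eV at B3LYP-D3(BJ)/ma-def2-SVP (with p functions on hydrogen), and beside them the HOMO of partner B at -8.3 eV at B3LYP-D3(BJ)/ma-def2-SVP (with p functions on hydrogen) and the LUMO of partner A at -0.9 eV at B3LYP-D3(BJ)/ma-def2-SVP (with p functions on hydrogen). The gap from the HOMO of partner B to the LUMO of partner A at B3LYP-D3(BJ)/ma-def2-SVP (with p functions on hydrogen), 7.4 eV, is larger than the gap from the HOMO of partner A to the LUMO of partner B at B3LYP-D3(BJ)/ma-def2-SVP (with p functions on hydrogen), 4.1 eV.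

On the way from reactants to products, the path has a single stage, and the transition state has a single imaginary frequency of 432i cm-1. N1-C7 makes up 55% of the stretching of the two forming and breaking bonds in the imaginary mode, and C7-Br4 makes up 45% of the stretching of the two forming and breaking bonds in the imaginary mode.

How far apart do the reacting atoms stand? The new bond shows N1-C7 at 1.51 Å at the product end of the path, set against N1-C7 at 2.24 Å at the transition state. The forecast of 2.10 Å for N1-C7 came out 0.14 Å too short, which counts as a hit. C7-Br4 starts from C7-Br4 at 1.99 Å at the reactant end of the path, and the optimised structure has C7-Br4 at 2.40 Å at the transition state. The forecast of 2.45 Å for C7-Br4 came out 0.05 Å too long, which counts as a hit.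

How much of each bond's change has happened by then? For this question, the charges are IAO charges and the bond orders are of Wiberg's kind, in the IAO basis, at B3LYP-D3(BJ)/ma-def2-SVP (with p functions on hydrogen). The two bonds carry an N1-C7 bond order of 0.30 at the transition state and a C7-Br4 bond order of 0.52. N1-C7 stands at 31% of its change in bond order, and C7-Br4 stands at 45% of its change in bond order. On average the two forming and breaking bonds stand at 38% of their change in bond order, and the calculation assigns a synchronicity of 0.81 at the transition state. The blind forecast that the transition state would be central does not hold: this is an early transition state.

Where does the charge stand on the three reacting atoms? N1 carries -0.23 e on N1 at the reactant end of the path and -0.11 e on N1 at the transition state. C7 carries -0.29 e on C7 at the reactant end of the path and -0.19 e on C7 at the transition state. Br4 carries -0.07 e on Br4 at the reactant end of the path and -0.48 e on Br4 at the transition state. Counted over whole molecules, partner A has given up 0.34 e of charge at the transition state, and partner B has taken up 0.34 e of charge at the transition state.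

What remains is the energy of the step. Here energies are given in free energy (harmonic, 1 atm) at ωB97M-V/def2-TZVP//B3LYP-D3(BJ)/ma-def2-SVP (with p functions on hydrogen) in a conductor-like polarizable continuum model of acetonitrile, unless something else is named, and a barrier is counted from the separated molecules; the geometries were optimised in that medium too. For the overall change the calculation arrives at a reaction energy in free energy (harmonic, 1 atm) between the separate, relaxed molecules of the two sides at ωB97M-V/def2-TZVP//B3LYP-D3(BJ)/ma-def2-SVP (with p functions on hydrogen) in a conductor-like polarizable continuum model of acetonitrile that comes to -9.4 kcal/mol. The climb to the transition state comes out as a barrier of 25.1 kcal/mol in free energy (harmonic, 1 atm) above the separated molecules at ωB97M-V/def2-TZVP//B3LYP-D3(BJ)/ma-def2-SVP (with p functions on hydrogen) in a conductor-like polarizable continuum model of acetonitrile. The blind forecast of 18.0 kcal/mol for the barrier in free energy (harmonic, 1 atm) above the separated molecules at ωB97M-V/def2-TZVP//B3LYP-D3(BJ)/ma-def2-SVP (with p functions on hydrogen) in a conductor-like polarizable continuum model of acetonitrile came out 7.1 kcal/mol too low.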